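The 4-chlorophenyl member: `Clc1ccc([C@H:9]2[CH:6]=[CH:3][CH2:5]2)cc1>>Clc1ccc(/[CH:9]=[CH:6]/[CH:3]=[CH2:5])cc1`. The benzyl member: `c1ccc(C[C@H:9]2[CH:6]=[CH:3][CH2:5]2)cc1>>c1ccc(C/[CH:9]=[CH:6]/[CH:3]=[CH2:5])cc1`. Read from left to right, both reactions drawn here are of one class: each is an electrocyclic ring opening of a cyclobutene.

Both members share the same reacting framework and the same bond changes. Each reactant holds a four-membered carbon ring with one double bond. Round that ring run C9, which carries a hydrogen and the varied group, then C6 and C3, joined by the ring's double bond, then the methylene carbon C5, which is bonded to C9. In both members, C9-C5 breaks. No new bond forms between atoms that are unbonded in the reactant. Within the chain that remains, C9-C6 rises to a double bond, C3-C5 rises to a double bond, and C6-C3 drops to a single bond. The one group that changes from member to member stands on C9, an atom of the breaking bond. In the 4-chlorophenyl member, a benzene ring is attached directly to C9, with chlorine at the ring position opposite that attachment. In the benzyl member, a methylene is attached to C9 and carries an unsubstituted benzene ring. Each product is an open-chain diene, with the methylene C5 at one end, the group on C9 at the other, and the C9-C6 double bond drawn trans.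

The level B3LYP-D3(BJ)/def2-SVP and the gas phase hold for every barrier here; both members' barriers are counted from the reactant at its lowest located minimum; both kinds of energy rest on the geometries computed at B3LYP-D3(BJ)/def2-SVP, and the harmonic frequencies are computed there too; at 1.0 kcal/mol or less a gap counts as too close to call; 298.15 K and 1 atm, ideal gas, are the conditions of the free energies. In electronic energy one finds a barrier of 27.3 kcal/mol for the 4-chlorophenyl member and of 33.4 kcal/mol for the benzyl member; the 4-chlorophenyl member's is the lower by 6.1 kcal/mol. In free energy the barrier is 25.9 kcal/mol for the 4-chlorophenyl member and 31.1 kcal/mol for the benzyl member; the gap is 5.2 kcal/mol, and the lower barrier is the 4-chlorophenyl member's. Between electronic energy and free energy the two barriers move by -1.4 kcal/mol (the 4-chlorophenyl member) and -2.3 kcal/mol (the benzyl member); the gap between the two, counted as the benzyl member's barrier less the 4-chlorophenyl member's, changes from +6.1 kcal/mol to +5.2 kcal/mol, by 0.9 kcal/mol. Across 177 counted pairs of 120 reactions in this class, by size, the median move is 1.7 kcal/mol for a barrier and 0.4 kcal/mol for a gap, and eight gaps of ten move by 0.7 kcal/mol or less; where the gap is called in electronic energy, in 110 pairs, the order holds in free energy in 100, turns in none and is too close to call in 10; the count holds this pair too. With a further pair of the class in view, carry the gap over from electronic energy to free energy unchanged and allow 0.7 kcal/mol, which covers eight cases of ten; against a gap's 0.4 kcal/mol, a barrier's own median move is 1.7 kcal/mol: twice as much or more; what is counted is how the change of the kind of energy carries through a pair, not the error of the harmonic treatment. Worked on this pair: a move of 0.9 kcal/mol, beyond the 0.7 kcal/mol that eight of ten keep; the pair's order holds: the 4-chlorophenyl member has the lower barrier in electronic energy and in free energy.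

How often such an estimate holds was counted on some computed cases of the class; for further cases it may hold less often.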